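In the step `N#Cc1ccc([C:6]2=[CH:9][CH2:3][C:7](=O)[O:4][CH2:5]2)cc1>>N#Cc1ccc([C:6]([CH:9]=[CH2:3])=[CH2:5])cc1.O=[C:7]=[O:4]`, an aryl ring stands on C6 and carries a cyano group para to C6. C6 is joined by a double bond to C9, which bears one hydrogen, and by a single bond to C5, a methylene carbon. C9 has a second methylene carbon, C3, as its other neighbour. C3 is attached to C7, the carbon of an ester group, and the ring oxygen O4 of that ester group is attached to C5. The carbonyl oxygen on C7 bears no label.

What ring do these atoms make? Going round from C6, the atoms run C6, C9, C3, C7, O4, C5 and back to C6: a six-membered ring of five carbons and one oxygen, closed through the ester group. It is a cyclic ester with one carbon-carbon double bond in the ring, and the aryl ring stands on that double bond.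

What comes away from this ring? On the product side stand `O=[C:7]=[O:4]`, carbon dioxide, built from C7, O4 and the carbonyl oxygen, and `[CH2:3]=[CH:9][C:6](=[CH2:5])c1ccc(C#N)cc1`, which holds the four carbons C5, C6, C9 and C3 with the aryl ring on C6.

Which bonds change on the way? Two bonds break, C3-C7 and C5-O4, and these are the two ring bonds that tie the ester group to the carbon frame. No bond forms between atoms that were unconnected. C3-C9 rises to a double bond, C6-C5 rises to a double bond, and C9-C6 drops to a single bond. The ring double bond thus gives way to a chain of four carbons with a double bond at each end: C5 and C3 are its methylene ends, and the aryl ring stands on the inner carbon C6. O4-C7 rises to a double bond. The ester group has then become carbon dioxide. All six changes belong to the same step.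

How high is the saddle point of this step?

Each number in a solvent rests on single points at the gas-phase geometries, in electronic energy at B3LYP-D3(BJ)/def2-SVP, and is set against the gas phase; the barrier is counted from the minimum at the reactant end of the path; up to 0.5 kcal/mol counts as about the same.

The calculation finds a barrier of 41.3 kcal/mol in the gas phase for this step.

The conductor-like model lowers the barrier by 1.5 kcal/mol in acetonitrile and lowers it by 0.7 kcal/mol in toluene.

SMD lowers the barrier by 1.0 kcal/mol in acetonitrile and lowers it by 0.3 kcal/mol in toluene: the second counts as about the same as in the gas phase.

The conductor-like model and SMD lie within 0.5 kcal/mol of each other in the barrier, for each solvent.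

By charge is meant the IAO charge.

The labelled atoms are, as drawn, the ring atoms C3, C5, C6, C7, C9 and O4; at them C3-C7 and C5-O4 break, C3-C9, C6-C5 and O4-C7 rise to double bonds, and C9-C6 drops to a single bond.

Signs aside, the labelled atoms bear about as much charge at the transition state as at the reactant end of the path.

In every 100 steps computed alike whose labelled atoms bear about as much charge, signs aside, at the transition state, acetonitrile in the conductor-like model lowers the barrier in 51, raises it in 16 and leaves it about the same in 33: this step belongs to the 51 with the lower barrier; in SMD acetonitrile lowers this step's barrier.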